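The structures of this case, `CC(C)/[CH:8]=[S+:5]/[O-:4].C/[CH:3]=[CH:2]\OC(F)(F)F>>CC(C)[C@@H:8]1[S:5][O:4][C@H:3](C)[C@@H:2]1OC(F)(F)F`, carry their groups directly on the reacting carbons. In `CC(C)/[CH:8]=[S+:5]/[O-:4]` an isopropyl group and one hydrogen sit on C8, the carbon doubly bonded to S5, and S5 in turn bears O4. The drawing puts a formal positive charge on S5 and a formal negative charge on O4, so this partner is neutral overall, with its two charges on neighbouring atoms. S5 and O4 bear no substituent at all. In `C/[CH:3]=[CH:2]\OC(F)(F)F` the double bond joins C2 and C3: C3 bears a methyl group, C2 bears a trifluoromethoxy group through an unlabelled oxygen atom, and each of the two carbons carries one hydrogen.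

The product `CC(C)[C@@H:8]1[S:5][O:4][C@H:3](C)[C@@H:2]1OC(F)(F)F` says what has to happen. It contains a ring of five atoms, running C8, S5, O4, C3, C2 and back to C8, and S5 and O4 bear no formal charge there. C8, with its isopropyl group, is now bonded to C2, with its trifluoromethoxy group, and O4 is bonded to C3, with its methyl group. So C8-C2 forms and O4-C3 forms, while C8-S5 drops to a single bond and C2-C3 drops to a single bond, all in the same step. S5-O4 is drawn as a single bond on both sides of the arrow. The isopropyl, methyl and trifluoromethoxy groups stay outside the ring as substituents on C8, C3 and C2, and the step touches no bond within them. C8, C3 and C2 each carry a defined configuration in the product as drawn.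

At the saddle point the reacting atoms form a ring of five atoms, and the transition state is endo. How high is the barrier of this step?

Energies are electronic, at B3LYP-D3(BJ)/def2-SVP; the barrier is counted from the complex of the two partners; each number in a solvent rests on single points at the gas-phase geometries and is set against the gas phase; 0.5 kcal/mol or less counts as about the same. The calculation gives this step a barrier of 17.4 kcal/mol in the gas phase. In acetonitrile the conductor-like model raises the barrier by 0.9 kcal/mol and SMD raises it by 0.3 kcal/mol: the second counts as about the same as in the gas phase. In toluene the conductor-like model raises the barrier by 0.5 kcal/mol and SMD raises it by 0.2 kcal/mol: both count as about the same as in the gas phase. Acetonitrile and toluene leave the barrier about where the other does, 0.4 kcal/mol apart, both in the conductor-like model. Charges are IAO charges. The labelled atoms are C8, S5 and O4 of the one partner and C2 and C3 of the other, and at them the two new bonds C8-C2 and O4-C3 form and C8-S5 and C2-C3 drop to single bonds. The labelled atoms bear 0.51 e less charge, whatever its sign, at the transition state than at the reactant end of the path. Take 100 steps computed alike whose labelled atoms bear over 0.10 e less charge, signs aside, at the transition state: acetonitrile in the conductor-like model lowers the barrier in 31 of them, leaves it about the same in 35 and raises it in 34; this step is among the 34 with the higher barrier; in SMD acetonitrile leaves this step's barrier about the same. Oxidised sulfur needs a larger basis than def2-SVP. B3LYP-D3(BJ)/def2-SVP puts this step's gas-phase barrier too low: on the same geometries ωB97M-V/def2-TZVP gives 25.1 kcal/mol.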